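`C/[CH:2]=[C:5](N)\[CH:9]=[CH:8]/N`

Let us start with the ring in which the bonds change: four carbons, C2, C5, C9 and C8. We draw the hydrogen member, `C/[CH:2]=[C:5](N)\[CH:9]=[CH:8]/N>>C[C@@H:2]1[C@@H:8](N)[CH:9]=[C:5]1N`. In the open chain C2 and C8 are the two ends, each one atom away from the middle pair C5 and C9. The new bond C8-C2 forms and turns the chain into a four-membered ring. In the same step C5-C2 drops to a single bond, C5-C9 rises to a double bond, and C9-C8 drops to a single bond.

Now the one change. In the hydrogen member C9 carries a hydrogen, as in `C/[CH:2]=[C:5](N)\[CH:9]=[CH:8]/N`. In the methyl member C9 carries a methyl group, as in `C/[CH:2]=[C:5](N)\[C:9](C)=[CH:8]/N`. Everything else on the chain stays as it is: the methyl group on C2 and the amino groups on C5 and C8. C9 takes no part in the new bond. It is a ring atom all the same, joined to C8, which does take part, and both of its ring bonds change order.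

What remains open, then? How high is the climb in each case, and which way does the methyl group move it? How long is C8-C2 at the top? Where does the step end in energy?

For the energies we fix one convention: barriers are counted from the minimum at the reactant end of the path; unless something else is named they are given in electronic energy, in the gas phase, at ωB97M-V/def2-TZVP//B3LYP-D3(BJ)/def2-SVP. For the climb the calculation gives that from the hydrogen member to the methyl member the barrier in electronic energy above the minimum at the reactant end of the path at ωB97M-V/def2-TZVP//B3LYP-D3(BJ)/def2-SVP in the gas phase goes down by 1.9 kcal/mol, from 54.1 kcal/mol to 52.2 kcal/mol.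

We turn to the transition states, and we ask about the bond that closes the ring, with C8 right beside the changed carbon. By the calculation, C8-C2 at the transition state of the hydrogen member, 2.30 Å, and that bond at the transition state of the methyl member, 2.30 Å, are about the same. As for where along the path that point lies, the transition state is central in both members.

That leaves the end of the step, the cyclobutene `C[C@H]1C(N)=C[C@@H]1N` against `CC1=C(N)C(C)C1N`. The calculation finds that the reaction energy in electronic energy between the minima at the two ends of the path at ωB97M-V/def2-TZVP//B3LYP-D3(BJ)/def2-SVP in the gas phase for the methyl member, 6.4 kcal/mol, is lower than that for the hydrogen member, 9.2 kcal/mol.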